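The groups at the reacting atoms can be read directly from the labelled drawing: `C[C:5](=[CH:9]/N)/[C:2](N)=[CH:4]\C>>C[C@:5]12[C@H:9](N)[C@@:2]1(N)[C@H:4]2C`. The bonds that change in this step: two carbon-carbon bonds form and two carbon-carbon double bonds become single bonds; the members of its class, steps that start from one molecule, drawn from a public data set and recomputed here, share this pattern. Of a structure only the changing bonds, and which of them have an atom in common, decide on membership; 9 non-hydrogen atoms is the largest member's size. The reactant is an open-chain conjugated diene whose four reacting carbons run in the order C9, C5, C2, C4. C9, one end of the chain, carries an amino group and one hydrogen, and it is doubly bonded to C5. C5 carries a methyl group and is singly bonded to C2. C2 carries the second amino group and is doubly bonded to C4. C4, the other end of the chain, carries the second methyl group and one hydrogen. Each double bond thus has an amino-bearing carbon at one end and a methyl-bearing carbon at the other. In the step, C2-C9 forms between the two amino-bearing carbons, and C5-C4 forms between the two methyl-bearing carbons. C2-C4 drops to a single bond, and C5-C9 drops to a single bond. The product is a bicyclobutane: two three-membered rings fused along the bond between the inner carbons. C2 now bears its amino group and three ring bonds, and C5 its methyl group and three ring bonds. C9 and C4 each keep one hydrogen and their substituent and now bear two ring bonds. The geometries come from B3LYP-D3(BJ)/def2-SVP; the barriers, electronic energies in the gas phase, count from the minimum at the reactant end of the path. The barrier of this step: 76.2 kcal/mol at M06-2X/def2-TZVP; 77.2 kcal/mol at ωB97M-V/def2-TZVP; the move, +1.0 kcal/mol. The 53 steps of its class computed alike show -0.8 kcal/mol in the median for that change, eight of ten between -2.1 kcal/mol and +1.3 kcal/mol: this step lies inside that span. A median move of -0.8 kcal/mol is less than the scatter around it: the allowance counts for more than the median; take the barrier at M06-2X/def2-TZVP of a next step computed alike and add the median of its class; the barrier at ωB97M-V/def2-TZVP should lie within 2.1 kcal/mol of that: eight of ten or more of the counted steps lay inside. This step's own barriers, 76.2 kcal/mol at M06-2X/def2-TZVP and 77.2 kcal/mol at ωB97M-V/def2-TZVP, differ by 1.0 kcal/mol; the class's median added gives a sum of 75.4 kcal/mol, 1.8 kcal/mol away: within the allowance; for this one step adding the median widens the miss. This step is one of the 53 steps counted.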